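What sits at the reacting atoms? The left side holds two molecules. One is `COC(N=[C:6]=[N:4]C)OC`, a carbodiimide whose central carbon is C6. N4, joined to C6, bears a methyl group, and the second nitrogen on C6 bears a carbon with two methoxy groups and one hydrogen. The other molecule is `[O:1]=[CH:3][OH:8]`, formic acid: C3 carries a hydrogen of its own, O1 is the carbonyl oxygen, and O8 is the hydroxyl oxygen that holds H8.

What stands on the right side? One molecule, `COC(/N=[C:6](/[NH:4]C)[O:1][CH:3]=[O:8])OC`.

As drawn, from left to right, this step is an addition of a carboxylic acid to a carbodiimide over a ring of six, giving the O-acylisourea.

Which sigma bonds are new, and which are gone? The O8-H8 bond breaks. The N4-H8 bond forms, and N4 on the product side bears the methyl group and H8. C6-O1 forms, a new bond between the central carbon of the carbodiimide and the carbonyl oxygen of the acid.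

What becomes of the double bonds at these atoms? N4-C6 drops to a single bond. O1-C3 drops to a single bond. C3-O8 rises to a double bond. The two oxygens of the acid have traded roles: O8 is the carbonyl oxygen of a formyl group, and that formyl group stands on O1.

In this class two molecules become one; the two reaction energies told here are taken between the separate, relaxed molecules of the two sides, as the product side's energy less the reactant side's; everything here is at B3LYP-D3(BJ)/def2-SVP in the gas phase, the geometries and harmonic frequencies too. This step's reaction energy is -20.5 kcal/mol in electronic energy and -17.6 kcal/mol with zero-point energy: a correction of +2.9 kcal/mol. The correction is a change in zero-point energy, the energy that every vibration keeps even at absolute zero: one molecule made from two has more vibrations than the two had together. Class aside, over 30,156 computed steps in which two molecules become one, none larger than 28 non-hydrogen atoms, the median of the corrections is +4.5 kcal/mol and four in five fall between +3.4 kcal/mol and +5.6 kcal/mol; where no class is known, the rule by the count of molecules serves: add 4.5 kcal/mol to the electronic reaction energy and keep a margin of 1.1 kcal/mol. That count is mostly of cycloadditions, though, and a whole class of any kind can lie outside its margin. For the 71 steps counted in this class alone the correction has a median of +2.7 kcal/mol and spans +2.5 kcal/mol to +3.0 kcal/mol in four cases of five; this step's own correction lies inside that range. The class's rule gives a further step's reaction energy with zero-point energy as its electronic reaction energy plus 2.7 kcal/mol, and its margin is 0.3 kcal/mol, that range's farthest reach from its median, which covers at least four in five of the counted steps; a margin here is on the correction alone, not on the reaction energy's own accuracy. For this step the estimate by the count of molecules is -16.0 kcal/mol, the computed value -17.6 kcal/mol: 1.6 kcal/mol away, outside the count's margin of 1.1 kcal/mol. With the class's median instead, -20.5 kcal/mol plus 2.7 kcal/mol makes -17.8 kcal/mol, 0.2 kcal/mol away from the computed -17.6 kcal/mol, inside the class's margin of 0.3 kcal/mol; the nearer estimate is the class's.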